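The structures in `F[C:6](=[CH2:9])[CH:4]=[O:5].C/[CH:8]=[CH:1]\c1cc(F)cc(F)c1>>C[C@H:8]1[O:5][CH:4]=[C:6](F)[CH2:9][C@H:1]1c1cc(F)cc(F)c1` put a fluorine on C6, which stands between the terminal methylene carbon C9 and the aldehyde carbon C4, and C4 carries the oxygen O5. In the other molecule, C1 bears a difluorophenyl ring and C8 bears a methyl group. As drawn, from left to right, this step is a hetero-Diels-Alder reaction of a heterodiene with an alkene. Comparing the two sides, C9-C1 forms as a new bond and O5-C8 forms as a new bond, so a six-membered ring containing oxygen appears in the product. C4-O5 drops to a single bond, C9-C6 drops to a single bond and C1-C8 drops to a single bond, while C6-C4 rises to a double bond. In the product, the fluorine still sits on C6, the methyl group on C8 and the difluorophenyl ring on C1. At the saddle point the reacting atoms form a ring of six atoms, and the transition state is endo.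

The saddle point and the minima on both sides were optimised at B3LYP-D3(BJ)/def2-SVP, and each other level named below is a single point on those structures. How high is the barrier at each level? What reaction energy does each level give? By how much does each barrier differ from that of the optimisation level?

Here the level is B3LYP-D3(BJ)/def2-SVP in the gas phase, energies are told in electronic energy and a barrier is measured from the separated molecules, save where something else is named. The climb to the saddle point comes out as a barrier of 18.6 kcal/mol at B3LYP-D3(BJ)/def2-SVP in the gas phase, in electronic energy, above the separated molecules. Two other levels share the basis set of the optimisation. One of them yields a barrier of 28.3 kcal/mol at B3LYP/def2-SVP//B3LYP-D3(BJ)/def2-SVP in the gas phase, in electronic energy, above the separated molecules. The other comes to a barrier of 23.0 kcal/mol at ωB97X-D/def2-SVP//B3LYP-D3(BJ)/def2-SVP in the gas phase, in electronic energy, above the separated molecules. Two levels remain, and both use a different basis set. The first of these returns a barrier of 25.9 kcal/mol at M06-2X/def2-TZVP//B3LYP-D3(BJ)/def2-SVP in the gas phase, in electronic energy, above the separated molecules. The second returns a barrier of 26.0 kcal/mol at ωB97M-V/def2-TZVP//B3LYP-D3(BJ)/def2-SVP in the gas phase, in electronic energy, above the separated molecules.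

Now the reaction energies, taken in the same sequence of levels. The optimisation level assigns the step a reaction energy of -30.1 kcal/mol at B3LYP-D3(BJ)/def2-SVP in the gas phase, in electronic energy, between the separate, relaxed molecules of the two sides. The next single point gives a reaction energy of -21.5 kcal/mol at B3LYP/def2-SVP//B3LYP-D3(BJ)/def2-SVP in the gas phase, in electronic energy, between the separate, relaxed molecules of the two sides. The one after it gives a reaction energy of -36.0 kcal/mol at ωB97X-D/def2-SVP//B3LYP-D3(BJ)/def2-SVP in the gas phase, in electronic energy, between the separate, relaxed molecules of the two sides. With the other basis set, the step comes to a reaction energy of -31.2 kcal/mol at M06-2X/def2-TZVP//B3LYP-D3(BJ)/def2-SVP in the gas phase, in electronic energy, between the separate, relaxed molecules of the two sides. The last of the levels gives a reaction energy of -31.1 kcal/mol at ωB97M-V/def2-TZVP//B3LYP-D3(BJ)/def2-SVP in the gas phase, in electronic energy, between the separate, relaxed molecules of the two sides.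

What remains is the size of each difference from the optimisation level, again in the same sequence. Beginning with the shared basis set, set against B3LYP-D3(BJ)/def2-SVP, B3LYP/def2-SVP//B3LYP-D3(BJ)/def2-SVP raises the barrier, counted from the separated molecules, by 9.7 kcal/mol; both barriers are in electronic energy in the gas phase. Next in line, set against B3LYP-D3(BJ)/def2-SVP, ωB97X-D/def2-SVP//B3LYP-D3(BJ)/def2-SVP raises the barrier, counted from the separated molecules, by 4.4 kcal/mol; both barriers are in electronic energy in the gas phase. Among the levels with the other basis set, set against B3LYP-D3(BJ)/def2-SVP, M06-2X/def2-TZVP//B3LYP-D3(BJ)/def2-SVP raises the barrier, counted from the separated molecules, by 7.3 kcal/mol; both barriers are in electronic energy in the gas phase. Finally, set against B3LYP-D3(BJ)/def2-SVP, ωB97M-V/def2-TZVP//B3LYP-D3(BJ)/def2-SVP raises the barrier, counted from the separated molecules, by 7.4 kcal/mol; both barriers are in electronic energy in the gas phase.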